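What does the change from a methyl group to a trifluoromethyl group on the alkene do to a cycloaddition in which two new carbon-carbon bonds close a five-membered ring? The case is best read from the drawn reaction of the trifluoromethyl member, `C/[N+:6]([CH2-:8])=[CH:3]/C.FC(F)(F)[CH:1]=[CH2:7]>>C[N:6]1[CH2:8][CH2:7][C@@H:1](C(F)(F)F)[C@@H:3]1C`. The dipole `C/[N+:6]([CH2-:8])=[CH:3]/C` has N6 at its middle and C3 and C8 at its ends; the alkene `FC(F)(F)[CH:1]=[CH2:7]` bears the trifluoromethyl group on C1, and C7 is its methylene end. The methyl member differs in that one group alone, with the alkene `C[CH:1]=[CH2:7]` and the same dipole. The varied group stands directly on C1, an atom that gains a bond. C3-C1 forms, C8-C7 forms, and the ring closes through N6, while C1-C7 and C3-N6 each drop to a single bond. The reacting atoms form a ring of five atoms at each transition state, endo in both members.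

How high is the barrier with each group? For the energies that answer this, the level is ωB97M-V/def2-TZVP//B3LYP-D3(BJ)/def2-SVP in the gas phase, the energies are given in electronic energy and a barrier is counted from the separated molecules, unless something else is named. In the calculation, going from the trifluoromethyl member to the methyl member raises the barrier in electronic energy above the separated molecules at ωB97M-V/def2-TZVP//B3LYP-D3(BJ)/def2-SVP in the gas phase by 7.9 kcal/mol, from -5.0 kcal/mol to 2.9 kcal/mol.

How far has each new bond come at these two transition states? For the bonds, bond orders are Wiberg bond orders in the IAO basis, at B3LYP-D3(BJ)/def2-SVP. The bond to ask about next is C3-C1, the one that ends at the carbon bearing the group. The share of its change in bond order that C3-C1 has made at the transition state of the trifluoromethyl member, 15%, is smaller than that at the transition state of the methyl member, 26%. The other new bond, C8-C7, joins the alkene's methylene end to the dipole. The share of its change in bond order that C8-C7 has made at the transition state of the trifluoromethyl member, 19%, is smaller than that at the transition state of the methyl member, 26%. Within each member, how do the two new bonds stand against each other? C8-C7 and C3-C1 are about equally far along at the transition state of the trifluoromethyl member, and C8-C7 and C3-C1 are about equally far along at the transition state of the methyl member. For the pair of forming bonds, the mean share of their change in bond order that the two forming bonds have made at the transition state of the methyl member, 26%, is larger than that at the transition state of the trifluoromethyl member, 17%. Along the path, the transition state is early in both members.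

How evenly do the two bonds change? The synchronicity at the transition state of the trifluoromethyl member, 0.87, is smaller than that at the transition state of the methyl member, 0.99. Where does the step end? For the ring products, the reaction energy in electronic energy between the separate, relaxed molecules of the two sides at ωB97M-V/def2-TZVP//B3LYP-D3(BJ)/def2-SVP in the gas phase for the trifluoromethyl member, -76.5 kcal/mol, is lower than that for the methyl member, -71.4 kcal/mol. Returning to the barriers, the barrier in electronic energy above the separated molecules at B3LYP-D3(BJ)/def2-SVP in the gas phase for the trifluoromethyl member, -9.1 kcal/mol, is lower than that for the methyl member, -0.3 kcal/mol.

Does the barrier go along with the share of its change in bond order that C3-C1 has made at the transition state?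

In this pair the lower barrier in electronic energy above the separated molecules at ωB97M-V/def2-TZVP//B3LYP-D3(BJ)/def2-SVP in the gas phase goes with the smaller share of its change in bond order that C3-C1 has made at the transition state.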